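`COC(OC)[C:2](=O)[O:8]/[CH:4]=[CH:1]\[CH:6]=[N:3]\C`

Question: what does exchanging the (trimethylsilyl)methyl group for a dimethoxymethyl group do to the barrier and the transition state of the reaction drawn below?

The bond to make is N3-C2 and the bond to break is O8-C2, in the reaction `COC(OC)[C:2](=O)[O:8]/[CH:4]=[CH:1]\[CH:6]=[N:3]\C>>COC(OC)[C:2](=O)[N:3](C)/[CH:6]=[CH:1]\[CH:4]=[O:8]` of the dimethoxymethyl member. The (trimethylsilyl)methyl member starts from `C/[N:3]=[CH:6]/[CH:1]=[CH:4]\[O:8][C:2](=O)C[Si](C)(C)C` and undergoes the same bond changes. On the reactant side C2 belongs to an ester group, with O8 as its single-bonded oxygen; on the product side it belongs to an amide group, with N3 as its nitrogen, and N3 keeps its methyl group. Between these two ends lies the chain O8, C4, C1, C6, N3. Along that chain, N3-C6 drops to a single bond, C1-C4 drops to a single bond, C6-C1 rises to a double bond and C4-O8 rises to a double bond.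

The group that varies stands directly on C2, the atom common to the bond that forms and the bond that breaks; everything else in the two reactants is identical. In one member C2 carries a carbon with two methoxy groups, and in the other a methylene carbon with a trimethylsilyl group. How high is the barrier in each member? How far have N3-C2 and O8-C2 come at the transition state? What charge sits on C2 and on O8 there? Where does each reaction end?

The barrier comes first. Energies are given in electronic energy at ωB97M-V/def2-TZVP//B3LYP-D3(BJ)/def2-SVP in the gas phase, unless something else is named, and a barrier is counted from the reactant at its lowest located minimum. For the exchange of groups on C2, going from the (trimethylsilyl)methyl member to the dimethoxymethyl member lowers the barrier in electronic energy above the reactant at its lowest located minimum at ωB97M-V/def2-TZVP//B3LYP-D3(BJ)/def2-SVP in the gas phase by 5.6 kcal/mol, from 16.7 kcal/mol to 11.1 kcal/mol.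

Now the transition state of each member. Bond orders are Wiberg bond orders in the IAO basis and charges are IAO charges, at B3LYP-D3(BJ)/def2-SVP. Along the path, the transition state is early in both members. For the two bonds at C2 and for N3 itself, the two members are about the same in the share of its change in bond order that N3-C2 has made, the share of its change in bond order that O8-C2 has made and the charge on N3, all at the transition state. The atom that bears the varied group is the one to look at now. At C2 itself, the charge on C2 at the transition state of the dimethoxymethyl member, 0.48 e, is more negative than that at the transition state of the (trimethylsilyl)methyl member, 0.51 e. At O8, the atom on the other end of the breaking bond, the charge on O8 at the transition state of the dimethoxymethyl member, -0.33 e, is more positive than that at the transition state of the (trimethylsilyl)methyl member, -0.36 e.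

The product of each member carries the amide group at N3 and a carbon-oxygen double bond at C4. For the two ends of the step, the reaction energy in electronic energy between the separate, relaxed molecules of the two sides at ωB97M-V/def2-TZVP//B3LYP-D3(BJ)/def2-SVP in the gas phase for the (trimethylsilyl)methyl member, -3.3 kcal/mol, is higher than that for the dimethoxymethyl member, -8.8 kcal/mol. A final look at the two barriers: the barrier in electronic energy above the reactant at its lowest located minimum at B3LYP-D3(BJ)/def2-SVP in the gas phase for the dimethoxymethyl member, 7.7 kcal/mol, is lower than that for the (trimethylsilyl)methyl member, 13.7 kcal/mol.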